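The forecaster thought of the boron atom and the carbonyl oxygen on seeing this drawing: `C1CO[B:7]([CH2:9][CH:2]=[CH2:6])O1.c1coc([CH:3]=[O:4])n1>>c1coc([C@H:3]([CH2:6][CH:2]=[CH2:9])[O:4][B:7]2OCCO2)n1`.

The step drawn here, read from left to right, is an allylboration of an aldehyde.

Partner A is `[CH2:6]=[CH:2][CH2:9][B:7]1OCCO1`, which bears C2, C6, B7 and C9, and partner B is `[O:4]=[CH:3]c1ncco1`, which bears C3 and O4.

Start with what the drawing shows. In partner A the boron sits in a five-membered ring with two oxygens, and it carries a three-carbon chain that runs C9, C2, C6, with the double bond at the far end. Partner B is an aldehyde on a five-membered oxazole ring. Two bonds form, C6-C3 and B7-O4, and one breaks, C9-B7. Along the way C6-C2 drops to a single bond, C2-C9 rises to a double bond, and O4-C3 drops to a single bond. The reacting atoms, C6, C2, C9, B7, O4 and C3, form a ring of six atoms.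

The forecaster pictured one closed step in which B7 takes up a lone pair of O4 while C6 attacks C3. It reasoned that this coordination should make C3 electrophilic enough for the alkene end to add. The forecaster judged the boron a moderate Lewis acid, since the two oxygens on it should donate into its empty orbital; that should raise the barrier. The forecaster expected the oxazole ring to make C3 a little more electrophilic and to trim the barrier modestly. The forecaster expected a boat arrangement of the ring to cost more than a chair. It weighed these points and reasoned its way to a figure for the barrier above the complex.

For the lengths, the forecaster expected B7-O4 to be clearly bonding yet stretched beyond a normal single bond, since coordination should come before the carbon-carbon bond forms. It expected only moderate stretching of C9-B7, since the allyl transfer should trail the coordination. The forecaster concluded that a still long carbon-carbon bond and a slightly stretched C9-B7 would make the transition state central.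

Now to the calculation. Among the frontier orbitals of the two partners, the gap from the HOMO of partner A to the LUMO of partner B at B3LYP-D3(BJ)/def2-SVP, 4.5 eV, is smaller than the gap from the HOMO of partner B to the LUMO of partner A at B3LYP-D3(BJ)/def2-SVP, 8.1 eV.

For the energies, energies are given in free energy (harmonic, 1 M) at ωB97M-V/def2-TZVP//B3LYP-D3(BJ)/def2-SVP in the gas phase, unless something else is named, and a barrier is counted from the complex of the two partners. The step as a whole comes with a -30.3 kcal/mol reaction energy in free energy (harmonic, 1 M) between the minima at the two ends of the path at ωB97M-V/def2-TZVP//B3LYP-D3(BJ)/def2-SVP in the gas phase.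

A check on the medium comes next. Going from the gas phase to the SMD (solvation model based on density) continuum model of acetonitrile at B3LYP-D3(BJ)/def2-SVP, in electronic energy, raises the barrier, counted from the separated molecules, by 1.6 kcal/mol.

A check on the method closes the energies. With the saddle point and the minima on both sides kept as optimised at B3LYP-D3(BJ)/def2-SVP, the barrier in free energy (harmonic, 1 M) above the complex of the two partners in the gas phase comes to 18.3 kcal/mol at B3LYP-D3(BJ)/def2-SVP, 18.8 kcal/mol at B3LYP-D3(BJ)/6-31G(d), 19.9 kcal/mol at B3LYP-D3(BJ)/def2-TZVP, 21.6 kcal/mol at ωB97X-D/def2-SVP and 21.2 kcal/mol at ωB97M-V/def2-TZVP. The blind forecast of 22.0 kcal/mol for the barrier in free energy (harmonic, 1 M) above the complex of the two partners at ωB97M-V/def2-TZVP//B3LYP-D3(BJ)/def2-SVP in the gas phase lies 0.8 kcal/mol over the calculated value and counts as a hit.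

Turn to the geometry of the saddle point, where the six ring atoms lie in a boat. The optimised structure has B7-O4 at 1.50 Å at the transition state. The forecast of 1.65 Å for B7-O4 is 0.15 Å longer than the calculated value and counts as a hit.

The bond that breaks comes next. The path opens with C9-B7 at 1.57 Å at the reactant end of the path and then has C9-B7 at 1.81 Å at the transition state. The forecast of 1.75 Å for C9-B7 is 0.06 Å shorter than the calculated value and counts as a hit.

The new carbon-carbon bond shows C6-C3 at 2.25 Å, and the path closes with C6-C3 at 1.55 Å at the product end of the path.

For the electrons in these bonds, bond orders are Wiberg bond orders in the IAO basis and charges are IAO charges, at B3LYP-D3(BJ)/def2-SVP. At the saddle point, the bond order of B7-O4 at the transition state, 0.76, is larger than that of C6-C3, 0.33. The bond that breaks carries a bond order of 0.59 for C9-B7 at the transition state. The chain and the carbonyl show a bond order of 1.28 for C2-C9, a bond order of 1.53 for C6-C2 and a bond order of 1.32 for O4-C3. The two partners hold a net charge of -0.01 e on partner A at the transition state and a net charge of 0.01 e on partner B at the transition state.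

What remains is the position of the saddle point along the path. B7-O4 stands at 68% of its change in bond order at the transition state, while C6-C3 stands at 34% of its change in bond order. C9-B7 stands at 39% of its change in bond order, and on average the three forming and breaking bonds stand at 47% of their change in bond order. The step has a synchronicity of 0.78 at the transition state. The blind forecast that the transition state would be central holds: the transition state is central.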